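The forecaster could see the structures, the bonds that change, the level and the medium. It could see no number of the calculation. I start from the same place. Here is the step as drawn: `[N-:8]=[N+:2]=[O:4].C[C:6](C1CCC1)=[CH2:3]>>C[C@@:6]1(C2CCC2)[O:4][N:2]=[N:8][CH2:3]1`.

As drawn, from left to right, this step is a 1,3-dipolar cycloaddition of nitrous oxide to an alkene.

Partner A is `[N-:8]=[N+:2]=[O:4]`, which bears N2, O4 and N8, and partner B is `[CH2:3]=[C:6](C)C1CCC1`, which bears C3 and C6.

I read the drawing. N2 stands in the middle of partner A, with N8 at one end and O4 at the other. In partner B, C3 is the methylene end of the double bond. C6 is the other end and carries a methyl group and a cyclobutyl group. The cyclobutyl ring has four atoms. O4-C6 forms. N8-C3 forms. The new ring holds five atoms: O4, N2, N8, C3 and C6. C6-C3 drops to a single bond. O4-N2 drops to a single bond.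

Now I retell the forecaster's reasoning, beginning with the barrier. The forecaster reasoned that nitrous oxide would be a reluctant dipole. It thought its pi system strongly held and its end atoms electronegative. It expected only limited help from the alkyl groups on C6. The forecaster judged that this reluctance would govern the height of the barrier.

Next come the two distances. The forecaster reasoned that the alkyl groups would raise the filled orbital of the alkene. It expected the larger coefficient of that orbital to lie on C3. It expected C3 to pair with N8, the electrophilic end of the dipole. It thought O4 the less reactive end. It expected O4 to reach C6 because the two alkyl groups should stabilise a partial positive charge there. It assumed the cyclobutyl group would delay the carbon-oxygen bond further. The forecaster pictured an uneven saddle point, with N8-C3 tight and O4-C6 still open.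

One question remains, the look of the transition state. The forecaster concluded from the partly formed bonds that it would be central.

I leave the reasoning now and turn to the calculation. The saddle point has a single imaginary frequency of 434i cm-1. Of the stretching of the two forming bonds in the imaginary mode, O4-C6 makes up 38%, and of the stretching of the two forming bonds in the imaginary mode, N8-C3 makes up 62%. Along the path the bonds change in one stage.

I want the end point of each new bond as a yardstick. The finished ring has an O4-C6 distance of 1.46 Å at the product end of the path and an N8-C3 distance of 1.47 Å. Now I go to the saddle point itself, one bond at a time. The optimised structure has an O4-C6 distance of 2.16 Å at the transition state. The forecast of 2.45 Å for O4-C6 came out 0.29 Å too long. I move to the other new bond. Here the calculation has an N8-C3 distance of 2.01 Å. The forecast of 2.08 Å for N8-C3 came out 0.07 Å too long, which counts as a hit.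

Lengths are one measure. Bond orders are another. Bond orders are Wiberg bond orders in the IAO basis and charges are IAO charges, at B3LYP-D3(BJ)/def2-SVP. The two new bonds show a bond order of 0.28 for O4-C6 at the transition state and a bond order of 0.45 for N8-C3. Inside the starting molecules I look at O4-N2, C6-C3 and N8-N2. They show a bond order of 1.39 for O4-N2, a bond order of 1.46 for C6-C3 and a bond order of 2.08 for N8-N2. Now I measure each new bond against its whole change. O4-C6 stands at 31% of its change in bond order. N8-C3 stands at 45% of its change in bond order. The two forming bonds have made 38% of their change in bond order on average, with a synchronicity of 0.82 at the transition state. The blind forecast that the transition state would be central does not hold: this is an early transition state.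

I want the orbital energies as well. Partner A has the HOMO of partner A at -9.4 eV at B3LYP-D3(BJ)/def2-SVP and the LUMO of partner A at -0.5 eV at B3LYP-D3(BJ)/def2-SVP. Partner B has the HOMO of partner B at -6.6 eV at B3LYP-D3(BJ)/def2-SVP and the LUMO of partner B at 0.5 eV at B3LYP-D3(BJ)/def2-SVP. Which pairing is the closer one? The gap from the HOMO of partner A to the LUMO of partner B at B3LYP-D3(BJ)/def2-SVP, 9.9 eV, is larger than the gap from the HOMO of partner B to the LUMO of partner A at B3LYP-D3(BJ)/def2-SVP, 6.1 eV.

The energy is what I have kept back. Unless something else is named, barriers are counted from the separated molecules and given in electronic energy, in the gas phase, at PBE0-D3(BJ)/def2-TZVP//B3LYP-D3(BJ)/def2-SVP. The step as a whole comes with a reaction energy of -13.0 kcal/mol between the separate, relaxed molecules of the two sides, in electronic energy at PBE0-D3(BJ)/def2-TZVP//B3LYP-D3(BJ)/def2-SVP in the gas phase. The saddle point gets its height next. One set of structures, the saddle point and the minima on both sides as optimised at B3LYP-D3(BJ)/def2-SVP, gives a barrier in electronic energy above the separated molecules in the gas phase of 21.6 kcal/mol at B3LYP-D3(BJ)/def2-SVP, 25.0 kcal/mol at B3LYP-D3(BJ)/def2-TZVP, 26.6 kcal/mol at M06-2X/6-311+G(d,p), 30.1 kcal/mol at ωB97X-D/def2-TZVP and 25.0 kcal/mol at PBE0-D3(BJ)/def2-TZVP. The blind forecast of 27.0 kcal/mol for the barrier in electronic energy above the separated molecules at PBE0-D3(BJ)/def2-TZVP//B3LYP-D3(BJ)/def2-SVP in the gas phase came out 2.0 kcal/mol too high, which counts as a hit.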